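Look at the drawing before you think about energies. Start with the methyl member, `CC(C)(C)[N:8]=[N+:6]=[N-:5].C/[CH:1]=[CH:4]/C>>CC(C)(C)[N:8]1[N:6]=[N:5][C@@H:4](C)[C@@H:1]1C`. The tert-butyl group sits on N8 of the azide, and each alkene carbon carries one methyl group. N8 forms a bond to C1, and N5 forms a bond to C4. The product holds a ring of five atoms. Now take the other alkene, `C/C=C/OC`, which gives the methoxy member, `CC(C)(C)[N:8]=[N+:6]=[N-:5].CO/[CH:1]=[CH:4]/C>>CO[C@@H:1]1[N:8](C(C)(C)C)[N:6]=[N:5][C@H:4]1C`. What has changed? C1 now carries a methoxy group in place of its methyl group, and C4 keeps its methyl group. C1 receives a new bond in both reactions. The change sits directly on a reacting atom.

What should that group do? The forecaster reasoned that the methoxy group would raise the filled pi orbital of the alkene. That orbital should then lie nearer the empty orbital of the azide, and their interaction should be stronger than in the methyl member. The forecaster argued that the polarised alkene would also suit this orientation of the azide. The forecaster expected the methoxy member to have the lower barrier, and it guessed a size for the gap.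

The setting, unless another is named: electronic energy, ωB97M-V/def2-TZVP//B3LYP-D3(BJ)/def2-SVP, the gas phase, with a barrier measured from the separated molecules. On the order of the two members, the blind forecast that the methoxy member would have the lower barrier holds: the barrier in electronic energy above the separated molecules at ωB97M-V/def2-TZVP//B3LYP-D3(BJ)/def2-SVP in the gas phase for the methoxy member, 20.6 kcal/mol, is lower than that for the methyl member, 22.0 kcal/mol. The blind forecast of 3.0 kcal/mol for the gap by which the methoxy member would lie below the other, both barriers taken in electronic energy above the separated molecules at ωB97M-V/def2-TZVP//B3LYP-D3(BJ)/def2-SVP in the gas phase, came out 1.6 kcal/mol too large, which counts as a hit. Going from the methyl member to the methoxy member in the calculation, the barrier in electronic energy above the separated molecules at ωB97M-V/def2-TZVP//B3LYP-D3(BJ)/def2-SVP in the gas phase of the methoxy member lies 1.4 kcal/mol below that of the methyl member.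

Now for the transition states. Bond orders are Wiberg bond orders in the IAO basis, at B3LYP-D3(BJ)/def2-SVP. Which bond should you ask about? Start with N8-C1, the new bond at the carbon that carries the changed group. Comparing the two members, N8-C1 at the transition state of the methoxy member, 2.22 Å, is longer than that bond at the transition state of the methyl member, 2.18 Å. Then turn to N5-C4, the other new bond, at the carbon that kept its methyl group: the two members are about the same in the N5-C4 distance and the mean share of their change in bond order that the two forming bonds have made, all at the transition state. Now set the two new bonds side by side within each member. In the computed structures, N8-C1 at the transition state of the methyl member, 2.18 Å, is longer than N5-C4, 2.09 Å. Likewise, N5-C4 at the transition state of the methoxy member, 2.08 Å, is shorter than N8-C1, 2.22 Å.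

How evenly do the two bonds change? The synchronicity at the transition state of the methoxy member, 0.81, is smaller than that at the transition state of the methyl member, 0.90. And where on the path do you find these transition states? The transition state is early in both members. Where does the step end? The reaction energy in electronic energy between the separate, relaxed molecules of the two sides at ωB97M-V/def2-TZVP//B3LYP-D3(BJ)/def2-SVP in the gas phase for the methyl member, -29.5 kcal/mol, is higher than that for the methoxy member, -31.6 kcal/mol. Last, look at the barriers once more: the barrier in electronic energy above the separated molecules at B3LYP-D3(BJ)/def2-SVP in the gas phase for the methyl member, 15.7 kcal/mol, is higher than that for the methoxy member, 14.0 kcal/mol.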